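Before any energy, what does the drawing itself say? The step as drawn is `c1cc(-[n:1]2[n:7][n:3][cH:4][n:8]2)co1>>c1cc([N-:1][N+:8]#[CH:4])co1.[N:3]#[N:7]`. The five-membered ring holds four nitrogens and one carbon. N1 carries the furan ring, N7 and N8 are its neighbours in the ring, and C4 carries the ring's one hydrogen. As drawn, from left to right, this step is a loss of dinitrogen from a 2-substituted tetrazole to a nitrile imine. Two bonds must break: C4-N3 and N1-N7. N3 and N7 leave as dinitrogen. N1 keeps the furan ring and bears a formal negative charge, N8 bears a formal positive charge, and C4 keeps its hydrogen.

The saddle point between these structures and the minima on both sides were optimised at B3LYP-D3(BJ)/def2-SVP in gas phase; every other level is a single point on those geometries. What has to be known now? How high does that saddle point stand, and how much does the number depend on the level chosen? The convention comes first: unless something else is named, barriers are counted from the reactant at its lowest located minimum and given in electronic energy, in the gas phase, at B3LYP-D3(BJ)/def2-SVP.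

A sceptic tests one change at a time. What happens when only the basis set differs? Set against B3LYP-D3(BJ)/def2-SVP, B3LYP-D3(BJ)/def2-TZVP//B3LYP-D3(BJ)/def2-SVP lowers the barrier, counted from the reactant at its lowest located minimum, by 3.2 kcal/mol; both barriers are in electronic energy in the gas phase. And a different functional on that same basis set? Set against B3LYP-D3(BJ)/def2-SVP, PBE0-D3(BJ)/def2-TZVP//B3LYP-D3(BJ)/def2-SVP raises the barrier, counted from the reactant at its lowest located minimum, by 6.8 kcal/mol; both barriers are in electronic energy in the gas phase. What does a third functional on that basis set do? Set against B3LYP-D3(BJ)/def2-SVP, ωB97M-V/def2-TZVP//B3LYP-D3(BJ)/def2-SVP raises the barrier, counted from the reactant at its lowest located minimum, by 7.7 kcal/mol; both barriers are in electronic energy in the gas phase. One level remains, with a basis set of its own. Set against B3LYP-D3(BJ)/def2-SVP, ωB97X-D/6-311+G(d,p)//B3LYP-D3(BJ)/def2-SVP raises the barrier, counted from the reactant at its lowest located minimum, by 7.3 kcal/mol; both barriers are in electronic energy in the gas phase.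

A shift is only a difference, and the sceptic still wants the barriers themselves. Where does each one stand? Level after level on the same structures (the saddle point and the minima on both sides, from B3LYP-D3(BJ)/def2-SVP), the barrier in electronic energy above the reactant at its lowest located minimum in the gas phase reads 40.9 kcal/mol at B3LYP-D3(BJ)/def2-SVP, 37.7 kcal/mol at B3LYP-D3(BJ)/def2-TZVP, 47.7 kcal/mol at PBE0-D3(BJ)/def2-TZVP, 48.6 kcal/mol at ωB97M-V/def2-TZVP and 48.2 kcal/mol at ωB97X-D/6-311+G(d,p).

Now for the two ends of the path, taken as finished molecules. What separates the tetrazole from the nitrile imine and dinitrogen? The geometry's own level comes first, with a reaction energy that comes to 21.3 kcal/mol in electronic energy between the separate, relaxed molecules of the two sides at B3LYP-D3(BJ)/def2-SVP in the gas phase. The same question, put to the next level, brings a reaction energy that comes to 15.0 kcal/mol in electronic energy between the separate, relaxed molecules of the two sides at B3LYP-D3(BJ)/def2-TZVP//B3LYP-D3(BJ)/def2-SVP in the gas phase. The third level brings a reaction energy that comes to 27.1 kcal/mol in electronic energy between the separate, relaxed molecules of the two sides at PBE0-D3(BJ)/def2-TZVP//B3LYP-D3(BJ)/def2-SVP in the gas phase. Then comes a reaction energy that comes to 22.3 kcal/mol in electronic energy between the separate, relaxed molecules of the two sides at ωB97M-V/def2-TZVP//B3LYP-D3(BJ)/def2-SVP in the gas phase. The remaining level brings a reaction energy that comes to 23.5 kcal/mol in electronic energy between the separate, relaxed molecules of the two sides at ωB97X-D/6-311+G(d,p)//B3LYP-D3(BJ)/def2-SVP in the gas phase.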